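Groups at the reacting atoms, read straight off the drawing: `C/[N:4]=[C:6](\c1ccccc1Cl)[O:8][c:9]1ccccc1>>C[N:4]([C:6](c1ccccc1Cl)=[O:8])[c:9]1ccccc1`. The step drawn here, read from left to right, is a Chapman rearrangement. N4 carries a methyl group and is double-bonded to C6. C6 holds N4, O8 and a benzene ring, and that ring has a chlorine on the carbon next to the one attached to C6. O8 is a bridging oxygen, single-bonded to C6 on one side and to C9 on the other. C9 is the attachment carbon of a plain phenyl ring: it carries no hydrogen, and the ring has no substituent. As drawn, the methyl group and the chlorophenyl group stand on the same side of the double bond between N4 and C6, with O8 across from the methyl group. Note for later: the chlorine is three bonds from C6 and is untouched here.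

Four bonds change, all of them among N4, C6, O8 and C9. C9-N4 forms. C9-O8 breaks. O8-C6 rises to a double bond. C6-N4 drops to a single bond. The phenyl ring passes from O8 to N4, attached through C9 on both sides of the arrow. The methyl group stays on N4, the chlorophenyl ring stays on C6, and no atom enters or leaves: reactant and product are isomers. New in the product is a tertiary amide: C6 now bears O8 as a carbonyl oxygen, and N4 now bears three carbon groups, the methyl group, C6 and C9.

On geometries from B3LYP-D3(BJ)/def2-SVP throughout: electronic energies in the gas phase, with barriers from the reactant at its lowest located minimum. This step's barrier reads 40.5 kcal/mol at B3LYP/def2-SVP and 40.9 kcal/mol at B3LYP-D3(BJ)/def2-SVP, a move by +0.4 kcal/mol. Over 102 steps of the class, computed alike, that change has a median of -0.3 kcal/mol; its middle eight tenths run from -1.2 kcal/mol to +0.2 kcal/mol: this step lies over the upper end of that span. Between B3LYP/def2-SVP and B3LYP-D3(BJ)/def2-SVP the class's median move is small, -0.3 kcal/mol: on a next step of this class computed alike it is the allowance that counts: 0.9 kcal/mol around the barrier at B3LYP/def2-SVP with the median added, as in eight of ten or more of these steps. Held against this step: the sum, 40.2 kcal/mol, lies 0.7 kcal/mol from the barrier at B3LYP-D3(BJ)/def2-SVP, 40.9 kcal/mol: inside the allowance.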